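`O=[N+]([O-])c1cccc([N:7]=[N+:1]=[N-:4])c1.N#CC[CH:3]=[CH2:8]`

Two bonds have to be made, N7-C3 and N4-C8, and the drawing marks no bond as broken outright: `O=[N+]([O-])c1cccc([N:7]=[N+:1]=[N-:4])c1.N#CC[CH:3]=[CH2:8]>>N#CC[C@H:3]1[N:7](c2cccc([N+](=O)[O-])c2)[N:1]=[N:4][CH2:8]1`. Two other bonds are drawn double on the left and single on the right: C3-C8 drops to a single bond, and N7-N1 drops to a single bond. The azide `[N-:4]=[N+:1]=[N:7]c1cccc([N+](=O)[O-])c1` offers a chain of three nitrogen atoms. N7 carries the aryl ring, N1 stands in the middle with a formal positive charge, and N4 stands at the terminus with a formal negative charge. The aryl ring also bears a nitro group, placed meta to N7. The alkene `[CH2:8]=[CH:3]CC#N` offers two carbon atoms: C3 bears a cyanomethyl group and one hydrogen, and C8 is a methylene end. In the drawn reaction, N7 is joined to the substituted carbon C3 and N4 to the methylene carbon C8. The cyano group and the nitro group stand outside the bonds that change in the drawing. The product `N#CC[C@@H:3]1[CH2:8][N:4]=[N:1][N:7]1c1cccc([N+](=O)[O-])c1` holds a five-membered ring, closed by the two new bonds, with the aryl ring on N7, the cyanomethyl group on C3 and a double bond between N1 and N4. C3 is drawn as a stereocentre in it.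

As drawn, from left to right, this step is a 1,3-dipolar cycloaddition of an azide to an alkene.

Following the path from the two reactants to that ring calls for a convention on energies and on bonds. Throughout, energies are given in electronic energy at B3LYP-D3(BJ)/def2-SVP in the gas phase and a barrier is counted from the complex of the two partners, unless something else is named. In the same way, by bond order is meant the Wiberg bond order in the IAO basis.

How far apart do N7 and C3, and N4 and C8, stand near the start of the stretch in which the bonds change? 4% into the stretch of the path in which the bonds change, the electronic energy at B3LYP-D3(BJ)/def2-SVP in the gas phase stands at 9.3 kcal/mol above the complex of the two partners; N7-C3 is 2.55 Å long (bond order 0.06), N4-C8 is 2.56 Å long (0.06). Where does the transition state lie? The transition state comes at 45% of the stretch of the path in which the bonds change. How high is the barrier? The calculation gives a barrier of 18.8 kcal/mol in electronic energy above the complex of the two partners at B3LYP-D3(BJ)/def2-SVP in the gas phase; beside it stands a barrier of 23.7 kcal/mol in electronic energy above the complex of the two partners at ωB97M-V/def2-TZVP//B3LYP-D3(BJ)/def2-SVP in the gas phase. How far have the two forming bonds come at the transition state? At the transition state the two forming bonds stand, on average, at 36% of their change in bond order; under 40% counts as early and over 60% as late, so it is early; the per cent of the stretch measures something else, the place on the way. Along the path the bonds change in one stage.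

And how long are N7-C3 and N4-C8 towards the close of that stretch? 95% into the stretch of the path in which the bonds change, the electronic energy at B3LYP-D3(BJ)/def2-SVP in the gas phase stands at 10.2 kcal/mol below the complex of the two partners; N7-C3 is 1.65 Å long (bond order 0.85), N4-C8 is 1.53 Å long (0.96). At 95% of that stretch the path is not yet at its end: the energy there lies 11.1 kcal/mol above the minimum at the product end of the path. The calculation finds a -21.3 kcal/mol reaction energy in electronic energy between the minima at the two ends of the path at B3LYP-D3(BJ)/def2-SVP in the gas phase.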